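`C[Se@@:5]([CH2:9][C:8](c1ncco1)=[CH2:7])=[O:3]>>C[Se:5][O:3][CH2:7][C:8](c1ncco1)=[CH2:9]`

`CC(C)C[C:8](=[CH2:7])[CH2:9][Se@:5](C)=[O:3]>>CC(C)C[C:8]([CH2:7][O:3][Se:5]C)=[CH2:9]`

Read from left to right, both reactions drawn here are of one class: each is a [2,3]-sigmatropic rearrangement of an allylic sulfoxide or selenoxide (the Mislow-Evans type).

Both reactions share one core: a selenium atom, Se5, carrying a methyl group and an oxygen, O3, and joined through the methylene carbon C9 to the alkene carbon C8, whose other end is the terminal methylene C7. In the oxazol-2-yl member and the isobutyl member alike, C7-O3 forms and C9-Se5 breaks in the same step. C8-C9 rises to a double bond, C7-C8 drops to a single bond, and Se5-O3 drops to a single bond. The reacting atoms Se5, O3, C7, C8 and C9 form a ring of five atoms at the transition state. The one group that changes is the group on C8. In the oxazol-2-yl member it is a five-membered ring holding one oxygen and one nitrogen, attached through the carbon that lies between them. In the isobutyl member it is a branched four-carbon chain, attached through its own methylene. C8 keeps its three neighbours and stands next to C7 and C9, the two carbons that gain or lose a bond. In each product, O3 links the methyl-bearing selenium to C7, C9 is the terminal methylene of the alkene, and the group stays on C8.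

A barrier means, for both members, the height above the reactant at its lowest located minimum; each structure is optimised at B3LYP-D3(BJ)/def2-SVP, and the harmonic frequencies are computed on it at the same level; all barriers here come from one level, B3LYP-D3(BJ)/def2-SVP, in the gas phase; no lower barrier is named where the two lie within 1.0 kcal/mol; the free energies are for 298.15 K, each molecule taken as an ideal gas at 1 atm. In electronic energy, the oxazol-2-yl member has a barrier of 9.2 kcal/mol and the isobutyl member one of 11.4 kcal/mol; the oxazol-2-yl member's is the lower by 2.2 kcal/mol. The oxazol-2-yl member's barrier stands at 9.9 kcal/mol and the isobutyl member's at 10.6 kcal/mol in free energy: 0.7 kcal/mol apart, and so too close to call. The change from electronic energy to free energy moves the oxazol-2-yl member's barrier by +0.7 kcal/mol and the isobutyl member's by -0.8 kcal/mol; taken as the isobutyl member's barrier less the oxazol-2-yl member's, the gap is +2.2 kcal/mol in electronic energy and +0.7 kcal/mol in free energy, a move of 1.5 kcal/mol. Among 156 counted pairs that 125 reactions of the class form, a single barrier moves by a median of 0.3 kcal/mol, the gap of a pair by a median of 0.4 kcal/mol, signs left aside; eight of ten gaps keep within 0.9 kcal/mol; of the 86 pairs whose gap is called in electronic energy, the order is kept in free energy by 76, turned round by none and too close to call for 10; this pair is among those counted. For a further pair of this class, the gap in free energy is usually found within 0.9 kcal/mol of the gap in electronic energy; a single barrier moves no further here than a gap: 0.3 kcal/mol in the median against 0.4 kcal/mol; these numbers are on the change of the kind of energy alone, not on how true the harmonic treatment is. This pair's gap moves by 1.5 kcal/mol, beyond the 0.9 kcal/mol that eight of ten keep; the pair's order, called in electronic energy, comes too close to call in free energy.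

How often such an estimate holds was counted on some computed cases of the class; for further cases it may hold less often.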